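`CO[C:4]1=[C:2](c2ccncc2)[CH2:3][O:5][C:9](=O)[CH2:1]1>>CO[C:4]([C:2](c1ccncc1)=[CH2:3])=[CH2:1].O=[C:9]=[O:5]`

`CCC[C:2]1=[C:4](OC)[CH2:1][C:9](=O)[O:5][CH2:3]1>>CCC[C:2]([C:4](OC)=[CH2:1])=[CH2:3].O=[C:9]=[O:5]`

One class holds both reactions shown: taken from left to right as drawn, either one is a retro-hetero-Diels-Alder loss of carbon dioxide from a 3,6-dihydro-2-pyranone to a diene.

The single change between the two structures is the group on C2: a 4-pyridyl ring in the 4-pyridyl member, a straight chain of three carbons in the propyl member. On the left-hand side of each reaction stands one molecule, a six-membered ring that runs C9, C1, C4, C2, C3, O5 and back to C9. In it, C9 is a carbonyl carbon, C1 and C3 are methylene carbons, C4 carries a methoxy group, and C4-C2 is the double bond of the ring. On the right-hand side stand two molecules: an open-chain diene and carbon dioxide. The bonds C1-C9 and C3-O5 are lost in both reactions. C1-C4 and C2-C3 each rise to a double bond, and these are the two double bonds of the diene, with C1 and C3 as its methylene ends. C4-C2 drops to a single bond, the link between the inner carbons of the diene. O5-C9 rises to a double bond in carbon dioxide. The changed group stands directly on C2 on both sides, and C2 is an atom whose bonds change. On the left-hand side C2 is a ring atom of the C4-C2 double bond, next to C3; on the right-hand side it is an inner carbon of the diene, doubly bonded to C3. In the 4-pyridyl group, the ring nitrogen lies opposite the carbon bonded to C2.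

What is compared throughout is the electronic reaction energy in the gas phase; which member has the lower, that is the more negative, reaction energy is said only for differences above 1.0 kcal/mol; right-hand side less left-hand side, taken between the separate, relaxed molecules of the two sides: that is either member's reaction energy; at neither level is a structure relaxed again: reactants and products stand as optimised at B3LYP-D3(BJ)/def2-SVP. The reaction energies at B3LYP-D3(BJ)/def2-SVP are 0.7 kcal/mol (the 4-pyridyl member) and 0.6 kcal/mol (the propyl member), 0.1 kcal/mol from each other: no lower member is named. For the reaction energy at ωB97M-V/def2-TZVP the calculation returns -1.9 kcal/mol for the 4-pyridyl member and -0.8 kcal/mol for the propyl member; the 4-pyridyl member's reaction energy is the lower of the two, by 1.1 kcal/mol. The propyl member's reaction energy less the 4-pyridyl member's equals the energy of an exchange on paper, in which the propyl member's reaction runs forwards and the 4-pyridyl member's backwards. Between B3LYP-D3(BJ)/def2-SVP and ωB97M-V/def2-TZVP the shifts in reaction energy are -2.6 kcal/mol for the 4-pyridyl member, -1.4 kcal/mol for the propyl member; the difference reads -0.1 kcal/mol at B3LYP-D3(BJ)/def2-SVP and +1.1 kcal/mol at ωB97M-V/def2-TZVP and so changes by 1.2 kcal/mol. For this class the count runs over 387 pairs, which draw on 306 reactions: a reaction energy shifts by 1.3 kcal/mol in the median, a difference by 0.4 kcal/mol (sizes only); eight in ten differences change by 1.2 kcal/mol at most; a lower member can be named at B3LYP-D3(BJ)/def2-SVP in 285 pairs: at ωB97M-V/def2-TZVP the same member is lower in 254, the other in none, and the call is too close in 31; this pair was itself counted. In the case of one more pair from this class, the difference at B3LYP-D3(BJ)/def2-SVP is kept as the estimate at ωB97M-V/def2-TZVP, with 1.2 kcal/mol either way covering eight cases out of ten; the lower member stays the lower in 254 of 285 pairs that can be ranked; the 0.4 kcal/mol of a difference compares with 1.3 kcal/mol for a reaction energy on its own: at least double; the 1.2 kcal/mol reflects how the differences scatter, not how accurate either level is. The rule, applied to this pair, misses by 1.2 kcal/mol, within the 1.2 kcal/mol allowed; no ranking can be given at B3LYP-D3(BJ)/def2-SVP; at ωB97M-V/def2-TZVP the 4-pyridyl member is the lower.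

How often such an estimate holds was counted on some computed cases of the class; for further cases it may hold less often.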